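`Cl[C:9]([CH:6]=[CH2:2])=[CH2:8].NC(=O)[CH:7]=[CH2:5]>>NC(=O)[C@H:7]1[CH2:2][CH:6]=[C:9](Cl)[CH2:8][CH2:5]1`

`CC[C:9]([CH:6]=[CH2:2])=[CH2:8].NC(=O)[CH:7]=[CH2:5]>>CC[C:9]1=[CH:6][CH2:2][C@H:7](C(N)=O)[CH2:5][CH2:8]1`

The two reactions drawn here belong to one class: read from left to right, each is a Diels-Alder reaction.

Same in both: the dienophile is acrylamide, with C7 and C5 joined by a double bond, the carbamoyl group on C7, and C5 a bare methylene end. The other partner is a four-carbon diene, the chain C2, C6, C9, C8, with double bonds at C2-C6 and C9-C8 and a single bond at C6-C9. C2 and C8 are its methylene ends.

Bond changes, told once for both: two new bonds form, C2-C7 and C8-C5, and no bond breaks outright. C2-C6 drops to a single bond, as do C9-C8 and C7-C5, and C6-C9 rises to a double bond.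

The one change sits on C9: the chloro member has a chlorine atom there, the ethyl member an ethyl group. C9 is an inner carbon of the diene and forms neither new bond; it is the direct neighbour of C8, a diene end that does.

Products: C7, C2, C6, C9, C8 and C5 make a six-membered ring, a cyclohexene with its double bond at C6-C9. The carbamoyl group is on C7, drawn as a stereocentre, and the chlorine atom or ethyl group is on C9.

Each structure is the one optimised at B3LYP-D3(BJ)/def2-SVP, whatever the level of its energy; the numbers compared are electronic energies in the gas phase; the two barriers have the same kind of zero: the separated molecules; two barriers that lie 1.0 kcal/mol or less apart count as too close to call. The chloro member comes to a barrier of 15.2 kcal/mol at M06-2X/def2-TZVP, the ethyl member to one of 16.5 kcal/mol, a gap of 1.3 kcal/mol with the chloro member as the lower. The chloro member's barrier stands at 16.4 kcal/mol and the ethyl member's at 17.3 kcal/mol at ωB97M-V/def2-TZVP; at 0.9 kcal/mol apart the two are too close to call. The change from M06-2X/def2-TZVP to ωB97M-V/def2-TZVP moves the chloro member's barrier by +1.2 kcal/mol and the ethyl member's by +0.8 kcal/mol; the gap between the two, counted as the ethyl member's barrier less the chloro member's, changes from +1.3 kcal/mol to +0.9 kcal/mol, by 0.4 kcal/mol. For the 3,577 pairs counted in this class, which 3,821 reactions make up, the sizes of the moves have these medians: 0.8 kcal/mol for a barrier, 0.2 kcal/mol for a gap; for eight of ten gaps the move is 0.3 kcal/mol or less; among the 1,957 pairs with a called gap at M06-2X/def2-TZVP the order is the same at ωB97M-V/def2-TZVP for 1,832, the other way round for none and too close to call for 125; the count takes in this pair too. Where a further pair of the class comes in, the gap at ωB97M-V/def2-TZVP is usually found within 0.3 kcal/mol of the gap at M06-2X/def2-TZVP; the barriers themselves move at least twice as far: 0.8 kcal/mol in the median against 0.2 kcal/mol; these numbers leave aside how near either level comes to the truth. For this pair the gap's move is 0.4 kcal/mol: beyond the 0.3 kcal/mol that covers eight cases of ten; and the order that is called at M06-2X/def2-TZVP cannot be called at ωB97M-V/def2-TZVP.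

How often such an estimate holds was counted on some computed cases of the class; for further cases it may hold less often.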